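Start with what is drawn. The reactant `C=[CH:6][NH:2][C:3](=C)[O:1]O` has one nitrogen, N2, carrying a hydrogen and two alkenyl groups. On one side sits a plain vinyl group, attached through C6. On the other side sits C3, which bears a terminal methylene group and the hydroperoxy group, bound through O1. The products are `C=[CH:6][O:1]O` and `C=[C:3]=[NH:2]`. To get there, the bond C6-O1 forms, N2-C6 breaks and C3-O1 breaks, so the hydroperoxy group moves from C3 to C6 and the nitrogen keeps only C3. The reacting atoms O1, C3, N2 and C6 form a ring of four atoms at the transition state.

From the structures alone, the forecaster reasoned that a shift through so small a ring should be costly. It reasoned that the peroxy oxygen would be a poor migrating group, and that the new bond at C6 would have to form against an awkward four-centred arrangement. The forecaster thought that the fragmentation would not release much energy, so it expected a transition state that looks like the separated products. On the sequence, the forecaster argued that the oxygen could begin to bond to C6 while the nitrogen still keeps that carbon. It therefore expected C6-O1 to change before N2-C6. The path was pictured as running in two parts over a single saddle point: the oxygen transfer would come first, and the release of the nitrogen fragment would come second.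

Now to the computed path, walked from the reactant end. Two conventions apply throughout: barriers are counted from the minimum at the reactant end of the path; unless something else is named they are given in electronic energy, in the gas phase, at B3LYP-D3(BJ)/def2-SVP; and bond orders are Wiberg bond orders in the IAO basis and charges are IAO charges.

The place to look is the four-membered ring near the middle of the path, where O1 is bound to two carbons and C6 to two heteroatoms. In the calculation, 50% into the stretch of the path in which the bonds change, the electronic energy at B3LYP-D3(BJ)/def2-SVP in the gas phase stands at 84.2 kcal/mol above the minimum at the reactant end of the path; C6-O1 is 1.66 Å long (bond order 0.57), N2-C6 is 1.92 Å long (0.50), C3-O1 is 1.54 Å long (0.71).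

Where is the top? The transition state lies at 53% of the stretch of the path in which the bonds change. At that point, N2-C6 and C6-O1 are about equally far along at the transition state. For the height of the saddle point the calculation finds an 84.6 kcal/mol barrier in electronic energy above the minimum at the reactant end of the path at B3LYP-D3(BJ)/def2-SVP in the gas phase. A single-point energy on the same geometry comes out as an 84.2 kcal/mol barrier in electronic energy above the minimum at the reactant end of the path at ωB97M-V/def2-TZVP//B3LYP-D3(BJ)/def2-SVP in the gas phase. As to the height, the blind forecast of 45.0 kcal/mol for the barrier in electronic energy above the minimum at the reactant end of the path at B3LYP-D3(BJ)/def2-SVP in the gas phase lies 39.6 kcal/mol under the calculated value.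

On the position of the saddle point: the blind forecast that the transition state would be late does not hold: judged by how far the bond changes have come, the transition state is central.

How do the three bonds share out the path? For the new bond, C6-O1 reaches half of its change at 47% of the stretch of the path in which the bonds change. For the bond from nitrogen to the vinyl carbon, N2-C6 reaches half of its change at 47% of that stretch. For the old bond to oxygen, C3-O1 reaches half of its change at 63% of that stretch. Regarding the sequence at C6, the blind forecast that C6-O1 would change before N2-C6 along the path stays open: the calculation does not settle it. The forecast that the path would run in two stages does not hold: the path has a single stage.

What remains is the product side, where the thing to watch is what still ties the two fragments to each other. Beyond the top, 76% into the stretch of the path in which the bonds change, the electronic energy at B3LYP-D3(BJ)/def2-SVP in the gas phase stands at 69.3 kcal/mol above the minimum at the reactant end of the path; C6-O1 is 1.47 Å long (bond order 0.88), N2-C6 is 2.22 Å long (0.12), C3-O1 is 1.81 Å long (0.29).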